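Groups first, as drawn: in the reactant `COC/[CH:3]=[CH:8]/[CH2:1][SiH3:7]` the silicon Si7 sits on the methylene carbon C1, which is joined to the alkene carbon C8, and the other alkene carbon, C3, carries a methoxymethyl group. The product is `COC[C@H:3]([CH:8]=[CH2:1])[SiH3:7]`. As drawn, from left to right, this step is a 1,3-silyl shift of an allylsilane. The reactant is an open-chain ether with an internal double bond between C3 and C8. The product is an open-chain ether too, with a terminal double bond between C1 and C8. On the product side Si7-C3 is a new bond, and Si7-C1 is gone: the silicon passes from C1 to C3. C1-C8 rises to a double bond, and C8-C3 drops to a single bond. C1 is now a methylene end. C3 bears four different groups: a hydrogen, the silyl group, the vinyl group and the methoxymethyl group, and the product is drawn with one defined configuration there. The comparison is of electronic energies in the gas phase; by reaction energy is meant the difference between the reactant and the product, each at its lowest located minimum; only the level of the energy changes: the geometries are those of B3LYP-D3(BJ)/def2-SVP. At B3LYP/def2-SVP this step's reaction energy is 1.9 kcal/mol; at B3LYP-D3(BJ)/def2-SVP it is 1.0 kcal/mol: the reaction energy shifts by -0.9 kcal/mol. For this class (227 counted steps), shifts run from -2.8 kcal/mol to -0.7 kcal/mol in eight cases of ten, with a median of -2.0 kcal/mol; this step is among those counted and lies inside that span. On a further step of the class, the reaction energy at B3LYP-D3(BJ)/def2-SVP is estimated as the one at B3LYP/def2-SVP less 2.0 kcal/mol, give or take 1.3 kcal/mol, that span's farthest reach from its median; that margin is on the change of level alone. For this step the rule yields 1.9 kcal/mol less 2.0 kcal/mol, that is -0.1 kcal/mol, against 1.0 kcal/mol at B3LYP-D3(BJ)/def2-SVP, a gap of 1.1 kcal/mol, inside the margin.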